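Bonds to make and break, all in `c1coc(-[c:7]2nc[cH:6][n:9][n:8]2)n1.Clc1cccc([C:2]#[CH:1])c1>>Clc1cccc(-[c:2]2[cH:6]cn[c:7](-c3ncco3)[cH:1]2)c1.[N:8]#[N:9]`: C6-C2 and C7-C1 form, C6-N9 and N8-C7 break. As drawn, from left to right, this step is a Diels-Alder reaction of a triazine or pyridazine with an alkyne in which dinitrogen leaves in the same kinetic step. From the saddle point the path followed at this level leads down to the aromatic ring and dinitrogen and passes the bicyclic adduct's geometry without stopping at a minimum.

Now the partners. The triazine `[cH:6]1cn[c:7](-c2ncco2)[n:8][n:9]1` is a six-membered ring of three nitrogens and three carbons. Going round it from C7: an unlabelled nitrogen, an unlabelled ring carbon with its hydrogen, C6, N9, N8, and back to C7. N8 and N9 are neighbours, and C6 and C7 face each other across the ring. C6 carries one hydrogen. C7 carries an oxazole ring, a five-membered ring attached through its carbon between oxygen and nitrogen. The alkyne `[CH:1]#[C:2]c1cccc(Cl)c1` is terminal: C1 carries one hydrogen, and C2 carries a phenyl ring with chlorine meta to the alkyne. Watch the regiochemistry: the aryl-bearing end of the alkyne bonds to C6, and the hydrogen-bearing end bonds to C7, the carbon with the oxazole ring. N8 and N9 go off as `N#N`. What is new in `Clc1cccc(-[c:2]2[cH:6]cn[c:7](-c3ncco3)[cH:1]2)c1` is a pyridine ring, closed by the new bonds C6-C2 and C7-C1: C2 now bears the chlorophenyl group, C1 and C6 one hydrogen each, and C7 the oxazole ring, right beside the ring nitrogen.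

Barriers from the separated molecules, in electronic energy, in the gas phase, on geometries optimised at B3LYP-D3(BJ)/def2-SVP. This step's barrier reads 29.9 kcal/mol at B3LYP/def2-SVP and 20.1 kcal/mol at B3LYP-D3(BJ)/def2-SVP, a move by -9.8 kcal/mol. In its class 296 steps are computed alike, median move -10.0 kcal/mol; eight of ten of those steps lie between -11.9 kcal/mol and -8.5 kcal/mol: this step lies inside that span. For a next step computed alike, put the B3LYP-D3(BJ)/def2-SVP barrier at the B3LYP/def2-SVP barrier plus the class's median, allowance 1.9 kcal/mol: among the steps counted the allowance covered eight of ten or more. By themselves this step's two barriers differ by 9.8 kcal/mol; the class's median added gives a sum of 19.9 kcal/mol, 0.2 kcal/mol away: within the allowance. This step does not belong to the 296 steps counted.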